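`N#C[C@H:8]1[C:5](=O)[CH:9]=[C:1]1C(F)(F)F`

Which groups sit on the reacting atoms? The cyano group stands on C8, the saturated ring carbon, and the trifluoromethyl group stands on C1, an alkene carbon bonded to C8. C5 carries the carbonyl oxygen, and C9 carries one hydrogen and links C5 to C1. The molecule as drawn holds a four-membered ring. The reaction as drawn is `N#C[C@H:8]1[C:5](=O)[CH:9]=[C:1]1C(F)(F)F>>N#C/[CH:8]=[C:1](/C(F)(F)F)[CH:9]=[C:5]=O`.

As drawn, from left to right, this step is an electrocyclic ring opening of a cyclobutenone to a vinylketene.

What must change? C5-C8 breaks, C5-C9 rises to a double bond, C1-C8 rises to a double bond, and C9-C1 drops to a single bond.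

What should the opening cost? The forecaster reasoned that the cyano group would turn inward as the ring opens. It reasoned that such a group would ease the opening by overlapping with the breaking bond. The barrier was expected to sit somewhat below that of an unsubstituted cyclobutenone. The trifluoromethyl group was expected to have a small net effect.

Where should the step end? The forecaster thought that the gain from opening the ring would be offset by giving up the carbonyl for a ketene. It expected conjugation of the cyano group with the open chain to pull the balance toward thermoneutral. The reaction energy was expected to be flat and slightly uphill.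

How high does the saddle point lie? The level is ωB97M-V/def2-TZVP//B3LYP-D3(BJ)/def2-SVP in the gas phase and the energies are given in electronic energy, unless something else is named; a barrier is counted from the reactant at its lowest located minimum. The calculation arrives at a 24.4 kcal/mol barrier in electronic energy above the reactant at its lowest located minimum at ωB97M-V/def2-TZVP//B3LYP-D3(BJ)/def2-SVP in the gas phase. The blind forecast of 26.0 kcal/mol for the barrier in electronic energy above the reactant at its lowest located minimum at ωB97M-V/def2-TZVP//B3LYP-D3(BJ)/def2-SVP in the gas phase lies 1.6 kcal/mol over the calculated value and counts as a hit.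

What if the count starts at the end of the path itself? The saddle point then carries a 24.4 kcal/mol barrier in electronic energy above the minimum at the reactant end of the path at ωB97M-V/def2-TZVP//B3LYP-D3(BJ)/def2-SVP in the gas phase.

What does the level of theory do to the barrier, with the geometries kept? The barrier in electronic energy above the reactant at its lowest located minimum in the gas phase, always with the saddle point and the minima on both sides as optimised at B3LYP-D3(BJ)/def2-SVP, comes to 21.4 kcal/mol at B3LYP-D3(BJ)/def2-SVP, 21.3 kcal/mol at B3LYP-D3(BJ)/6-31G(d), 19.4 kcal/mol at B3LYP-D3(BJ)/def2-TZVP, 22.4 kcal/mol at PBE0-D3(BJ)/def2-TZVP and 24.4 kcal/mol at ωB97M-V/def2-TZVP. Two of these can be set against the level of the geometries. Going from B3LYP-D3(BJ)/def2-SVP to B3LYP-D3(BJ)/6-31G(d)//B3LYP-D3(BJ)/def2-SVP, in electronic energy in the gas phase, moves the barrier, counted from the reactant at its lowest located minimum, by 0.1 kcal/mol, which counts as about the same. Going from B3LYP-D3(BJ)/def2-SVP to B3LYP-D3(BJ)/def2-TZVP//B3LYP-D3(BJ)/def2-SVP, in electronic energy in the gas phase, lowers the barrier, counted from the reactant at its lowest located minimum, by 2.0 kcal/mol.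

Where does the step lead? The path ends with a reaction energy in electronic energy between the minima at the two ends of the path at ωB97M-V/def2-TZVP//B3LYP-D3(BJ)/def2-SVP in the gas phase that comes to -9.7 kcal/mol. The same two ends show a reaction energy in electronic energy between the minima at the two ends of the path at B3LYP-D3(BJ)/def2-SVP in the gas phase that comes to -13.3 kcal/mol. The two sides show a reaction energy in electronic energy between the separate, relaxed molecules of the two sides at ωB97M-V/def2-TZVP//B3LYP-D3(BJ)/def2-SVP in the gas phase that comes to -10.9 kcal/mol. The blind forecast of 1.0 kcal/mol for the reaction energy in electronic energy between the separate, relaxed molecules of the two sides at ωB97M-V/def2-TZVP//B3LYP-D3(BJ)/def2-SVP in the gas phase lies 11.9 kcal/mol over the calculated value.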